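The forecaster thought at once of a closed loop of six reacting atoms, and it expected the forming and breaking bonds to develop in concert around that loop. Let us put the structures on the board before we go on: partner A is `C[C:5]([CH3:3])=[NH:8]`, which bears C3, C5, H3 and N8, and partner B is `[CH2:2]=[CH:1]C`, which bears C1 and C2. The whole change, with labels, is `C[CH:1]=[CH2:2].C[C:5](=[NH:8])[CH3:3]>>C[C:5]([NH:8][CH2:2][CH2:1]C)=[CH2:3]`.

We read the drawing. C3 carries H3 and gives it up, so C3-H3 breaks. H3-C1 forms at the inner carbon of the alkene. N8-C2 forms at the terminal methylene end. Within the imine, C5-N8 drops to a single bond and C3-C5 rises to a double bond. C1-C2 drops to a single bond. Counting round, we have C3, H3, C1, C2, N8 and C5, a ring of six atoms.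

Now the forecaster's line of thought. The forecaster reasoned that nothing in either molecule helps the reaction along. It reasoned that the alkene is a plain one, and that the hydrogen next to the imine carbon is only mildly acidified. The forecaster expected that much reorganisation of bonds would have to be paid for before any stabilisation came back. It also thought that the overall energy change would be close to nil. From all this the forecaster expected a climb on the high side for a thermal reaction. For the geometry, the forecaster expected the hydrogen to be caught partway between its two carbons, and it expected the bond from nitrogen to carbon to be still long and only partly made. The forecaster argued that a nearly thermoneutral reaction with synchronous bond changes should have a central transition state.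

We turn to the geometry that the calculation gives. At the saddle point we find 1.38 Å for H3-C1 and 2.02 Å for N8-C2 and 1.40 Å for C3-H3 at the transition state. For reference, the path starts with C3-H3 measuring 1.10 Å at the reactant end of the path, and it closes with H3-C1 measuring 1.10 Å at the product end of the path and N8-C2 measuring 1.45 Å.

How far has each bond come? A word on definitions here: the bond orders are of Wiberg's kind, in the IAO basis and the charges are IAO charges, at B3LYP-D3(BJ)/def2-SVP. According to the calculation, H3-C1 has covered 48% of the way to its product bond order at the transition state, and N8-C2 has covered 47% of the way to its product bond order. For the bond that is given up, C3-H3 has covered 52% of the way to its product bond order. As an overall measure, on average the three forming and breaking bonds stand at 49% of their change in bond order, and the calculation also gives a synchronicity of 0.96 at the transition state. On the course of events, along the path the bonds change in one stage.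

Next we ask how high the saddle point lies. The convention is this: unless something else is named, an energy here is an electronic energy at ωB97M-V/def2-TZVP on geometries from B3LYP-D3(BJ)/def2-SVP in the gas phase, and a barrier is counted from the complex of the two partners. The calculation gives a barrier of 45.3 kcal/mol in electronic energy above the complex of the two partners at ωB97M-V/def2-TZVP//B3LYP-D3(BJ)/def2-SVP in the gas phase. For the whole step it gives a reaction energy of -12.3 kcal/mol in electronic energy between the minima at the two ends of the path at ωB97M-V/def2-TZVP//B3LYP-D3(BJ)/def2-SVP in the gas phase. At this level, and between these minima, the step runs further downhill than the forecaster's guess of close to nil.

What does that climb consist of? The decomposition from the calculation says that the 35.4 kcal/mol of electronic energy to distort partner A, the 15.3 kcal/mol of electronic energy to distort partner B and the electronic interaction energy of -16.6 kcal/mol between them add up to the barrier of 34.1 kcal/mol in electronic energy above the separated molecules at B3LYP-D3(BJ)/def2-SVP in the gas phase.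

That leaves the items one by one. On the height of the climb: the blind forecast of 38.0 kcal/mol for the barrier in electronic energy above the complex of the two partners at ωB97M-V/def2-TZVP//B3LYP-D3(BJ)/def2-SVP in the gas phase came out 7.3 kcal/mol too low. On the bond from hydrogen to carbon: the blind forecast of 1.45 Å for H3-C1 at the transition state came out 0.07 Å too long, which counts as a hit. On the bond from nitrogen to carbon: the forecast of 2.00 Å for N8-C2 came out 0.02 Å too short, which counts as a hit. On the place of the saddle point along the path: the blind forecast that the transition state would be central holds: the transition state is central.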